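On seeing `C[C:4](C)([CH3:1])[CH:6](O)[CH:9]=O`, the forecaster thought of a methyl group that would have to walk from one carbon to another. The drawn structures say what has to happen. C4 is the quaternary carbon and carries three methyl groups, one of them C1. C6 is the neighbouring carbon with the hydroxyl group, and C9 is the aldehyde carbon attached to it. The products are the enol `C[C:4](C)=[CH:6]O` and the aldehyde `[CH3:1][CH:9]=O`. To get there, C4-C1 breaks, C1-C9 forms, C6-C9 breaks, and C4-C6 rises to a double bond. The four carbons C1, C4, C6 and C9 make up the ring of reacting atoms.

The forecaster reasoned that moving an alkyl group through so small a ring should cost much more than moving a hydrogen the same way. It argued that a saturated carbon has no round orbital with which it could bridge two partners, so the methyl would have to pass through an awkward, partly inverted arrangement. The forecaster thought that the two remaining methyl groups on C4 would help the growing double bond, but it judged that such help would count for little against the basic cost. A very high barrier was therefore expected.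

On the look of the saddle point, the forecaster reasoned from the bond balance. It argued that two carbon-carbon single bonds would be traded for one single bond and one pi bond, and it concluded that this should cost energy overall. The forecaster inferred that the transition state should then come late. It expected the new bond from C1 to C9 to be already fairly short there, and it expected the bond from C6 to C9 to be stretched somewhat further than that.

Now to what the calculation says about the molecule, beginning with the geometry. The new bond comes out of the product with C1-C9 measuring 1.50 Å at the product end of the path, and the optimised saddle point has C1-C9 measuring 1.88 Å at the transition state. On this distance, the forecast of 2.05 Å for C1-C9 is 0.17 Å longer than the calculated value. The methyl group has to leave C4 to get there. The departing bond starts with C4-C1 measuring 1.54 Å at the reactant end of the path, and the saddle point shows C4-C1 measuring 2.30 Å at the transition state.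

The remaining bond is the one that ties the aldehyde carbon to the rest of the chain. The starting material has C6-C9 measuring 1.52 Å at the reactant end of the path, and at the top of the path the structure has C6-C9 measuring 1.61 Å at the transition state. The forecast of 2.15 Å for C6-C9 is 0.54 Å longer than the calculated value.

How far has each bond come at that point? A word on terms: by bond order is meant the Wiberg bond order in the IAO basis, by charge the IAO charge, at B3LYP-D3(BJ)/def2-SVP. For the methyl group's old bond, C4-C1 has made 72% of its change in bond order at the transition state, and for its new one, C1-C9 has made 56% of its change in bond order. For the chain bond, C6-C9 has made 19% of its change in bond order. As for the sequence, along the path C6-C9 lags behind C4-C1, and along the path C1-C9 changes before C6-C9. The computed path adds that along the path the bonds change in one stage. Over the set, on average the three forming and breaking bonds stand at 49% of their change in bond order at the transition state. Regarding the place of the saddle point along the way, the blind forecast that the transition state would be late does not hold: the transition state is central.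

That leaves the energies. As a convention, energies are given in electronic energy at ωB97M-V/def2-TZVP//B3LYP-D3(BJ)/def2-SVP in the gas phase, unless something else is named, and a barrier is counted from the minimum at the reactant end of the path. The fragmentation to enol and aldehyde has a reaction energy in electronic energy between the minima at the two ends of the path at ωB97M-V/def2-TZVP//B3LYP-D3(BJ)/def2-SVP in the gas phase that comes to 15.9 kcal/mol. For the climb to the four-membered ring, the calculation finds a barrier of 81.9 kcal/mol in electronic energy above the minimum at the reactant end of the path at ωB97M-V/def2-TZVP//B3LYP-D3(BJ)/def2-SVP in the gas phase. Against that figure, the blind forecast of 62.0 kcal/mol for the barrier in electronic energy above the minimum at the reactant end of the path at ωB97M-V/def2-TZVP//B3LYP-D3(BJ)/def2-SVP in the gas phase lies 19.9 kcal/mol under the calculated value.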